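Look at this step with me: `CN[C:2](=[O:8])[N:6](OC)[CH3:5]>>CN/[C:2]([O:8][CH3:5])=[N:6]\OC`.

What comes to mind first? The forecaster thought of a methyl group walking across a urea.

Read the drawing before going on. C5 is bonded to N6 and must end up bonded to O8. So C5-N6 breaks and C5-O8 forms. N6-C2 rises to a double bond and C2-O8 drops to a single bond. The methoxy group stays on N6, and the methylamino group stays on C2. The reacting atoms form a ring of four atoms at the transition state.

What would such a shift cost? The forecaster reasoned that an alkyl shift between two heteroatoms through a four-center arrangement should be costly. It reasoned that C5 would be unable to reach a proper backside geometry. It expected the angle at C2 to close sharply. The forecaster reasoned that the methoxy group should make N6 a somewhat better leaving group. It expected the methylamino group to keep O8 nucleophilic. The forecaster judged that these groups would change the cost only modestly.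

And how should the transition state look? The forecaster pictured C5 partly bonded to N6 and O8 at once. It judged the urea to be the more stable isomer, so it expected the isourea product to lie uphill. It concluded that the transition state should resemble the product and be late. The forecaster expected the two partial bonds to be nearly equal, with C5-N6 slightly the longer.

Now the climb itself, and first the convention: energies are given in electronic energy at ωB97M-V/def2-TZVP//B3LYP-D3(BJ)/def2-SVP in the gas phase, unless something else is named, and a barrier is counted from the minimum at the reactant end of the path. The step as a whole comes with a 19.4 kcal/mol reaction energy in electronic energy between the minima at the two ends of the path at ωB97M-V/def2-TZVP//B3LYP-D3(BJ)/def2-SVP in the gas phase. How high is the climb? With the saddle point and the minima on both sides kept as optimised at B3LYP-D3(BJ)/def2-SVP, the barrier in electronic energy above the minimum at the reactant end of the path in the gas phase comes to 75.2 kcal/mol at B3LYP-D3(BJ)/def2-SVP, 80.4 kcal/mol at M06-2X/def2-TZVP and 76.9 kcal/mol at ωB97M-V/def2-TZVP. The blind forecast of 58.0 kcal/mol for the barrier in electronic energy above the minimum at the reactant end of the path at ωB97M-V/def2-TZVP//B3LYP-D3(BJ)/def2-SVP in the gas phase lies 18.9 kcal/mol under the calculated value.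

What sort of point is this? The optimised structure has a single imaginary frequency of 573i cm-1. C5-O8 makes up 73% of the stretching of the two forming and breaking bonds in the imaginary mode, and C5-N6 makes up 27% of the stretching of the two forming and breaking bonds in the imaginary mode. Does the path pause anywhere? Along the path the bonds change in one stage.

Start with the bond that breaks. You begin from C5-N6 measuring 1.45 Å at the reactant end of the path. At the saddle point the calculation shows C5-N6 measuring 2.17 Å at the transition state. The forecast of 2.05 Å for C5-N6 is 0.12 Å shorter than the calculated value and counts as a hit.

Now the bond that forms. The path closes with C5-O8 measuring 1.42 Å at the product end of the path. Step back to the saddle point and you meet C5-O8 measuring 2.06 Å at the transition state. As for this distance, the forecast of 1.92 Å for C5-O8 is 0.14 Å shorter than the calculated value and counts as a hit.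

How far have the bonds come? For that question you want bond orders and charges, and bond orders are Wiberg bond orders in the IAO basis and charges are IAO charges, at B3LYP-D3(BJ)/def2-SVP. The saddle point carries a C5-O8 bond order of 0.41 at the transition state and a C5-N6 bond order of 0.40. The other two edges of the ring carry an N6-C2 bond order of 1.36 and a C2-O8 bond order of 1.32.

Now the atoms, each from the reactant end to the saddle point. The calculation has N6 with a charge of -0.07 e at the reactant end of the path and N6 with a charge of -0.26 e at the transition state. Beside it stand C5 with a charge of -0.28 e at the reactant end of the path and C5 with a charge of -0.21 e at the transition state. The oxygen end of the shift offers O8 with a charge of -0.53 e at the reactant end of the path and O8 with a charge of -0.48 e at the transition state.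

Set those bond orders against the two ends of the path. C5-O8 has covered 43% of the way to its product bond order, and C5-N6 has covered 61% of the way to its product bond order. On average the two forming and breaking bonds stand at 52% of their change in bond order. The same structure has a synchronicity of 0.83 at the transition state. On the position of the saddle point along the path, the blind forecast that the transition state would be late does not hold: this is a central transition state.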